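`N[C:6](=O)/[C:4](=[CH:5]/O)[NH2:8]`

Three atoms make the ring in which bonds break and form at the saddle point: C4, C5 and C6. What has to be known about them is read from the drawn structures. In the reactant `N[C:6](=O)/[C:4](=[CH:5]/O)[NH2:8]` the amide carbon C6 is bonded to C4, which also carries the amino nitrogen N8 and is joined by a double bond to C5, the carbon with the hydroxyl group. In the product `N[C:6](=O)[CH:5](O)[C-:4]=[NH2+:8]` the amide carbon is bonded to C5. So C6-C4 breaks and C6-C5 forms, a shift of the amide group from one carbon to its neighbour. C4-C5 drops to a single bond. C4-N8 rises to a double bond. In the drawn product C4 bears a formal negative charge and N8 a formal positive one, while the reactant is drawn with no formal charges at all.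

What does such a shift cost, and how far does the answer depend on the level that is asked? A convention is needed to begin with: what follows is electronic energy at B3LYP-D3(BJ)/def2-SVP in the gas phase wherever nothing else is named, with each barrier counted from the minimum at the reactant end of the path. The saddle point and the minima on both sides were optimised at that level, and every other level is a single point on those structures.

How high is the climb at the geometry's own level? The calculation gives a barrier of 60.6 kcal/mol in electronic energy above the minimum at the reactant end of the path at B3LYP-D3(BJ)/def2-SVP in the gas phase. Where does the path end? It ends with a reaction energy in electronic energy between the minima at the two ends of the path at B3LYP-D3(BJ)/def2-SVP in the gas phase that comes to 38.4 kcal/mol.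

What does the dispersion term contribute here? Leaving it out, the calculation gives a barrier of 60.6 kcal/mol in electronic energy above the minimum at the reactant end of the path at B3LYP/def2-SVP//B3LYP-D3(BJ)/def2-SVP in the gas phase. As for the difference, at B3LYP-D3(BJ)/def2-SVP, in electronic energy, the D3(BJ) dispersion term moves the barrier, counted from the minimum at the reactant end of the path, by 0.0 kcal/mol, which counts as about the same. For the two ends of the path the same level gives a reaction energy in electronic energy between the minima at the two ends of the path at B3LYP/def2-SVP//B3LYP-D3(BJ)/def2-SVP in the gas phase that comes to 38.3 kcal/mol.

What does the next level say of the same saddle point? The calculation gives a barrier of 59.8 kcal/mol in electronic energy above the minimum at the reactant end of the path at M06-2X/def2-TZVP//B3LYP-D3(BJ)/def2-SVP in the gas phase. Against the geometry's own level, in electronic energy in the gas phase, the change from B3LYP-D3(BJ)/def2-SVP to M06-2X/def2-TZVP//B3LYP-D3(BJ)/def2-SVP moves the barrier, counted from the minimum at the reactant end of the path, by 0.8 kcal/mol, which counts as about the same. The product end comes with a reaction energy in electronic energy between the minima at the two ends of the path at M06-2X/def2-TZVP//B3LYP-D3(BJ)/def2-SVP in the gas phase that comes to 36.8 kcal/mol.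

One level remains to be asked. Here the calculation gives a barrier of 59.0 kcal/mol in electronic energy above the minimum at the reactant end of the path at ωB97M-V/def2-TZVP//B3LYP-D3(BJ)/def2-SVP in the gas phase. For the product end it gives a reaction energy in electronic energy between the minima at the two ends of the path at ωB97M-V/def2-TZVP//B3LYP-D3(BJ)/def2-SVP in the gas phase that comes to 34.7 kcal/mol. And how does this barrier stand against the one at the geometry's own level? The calculation's answer is that in electronic energy in the gas phase, the change from B3LYP-D3(BJ)/def2-SVP to ωB97M-V/def2-TZVP//B3LYP-D3(BJ)/def2-SVP lowers the barrier, counted from the minimum at the reactant end of the path, by 1.6 kcal/mol.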